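How far apart are the two barriers quoted for this step, and what margin do I keep on a further step of its kind?

Start with the groups on the reacting atoms, as drawn: `CCOC(=O)[C:9]1([S@@:8](C)=[O:4])CC[CH2:3]1>>CCOC(=O)[C:9]1=[CH:3]CC1.C[S:8][OH:4]` The reactant, `CCOC(=O)[C:9]1([S@@:8](C)=[O:4])CC[CH2:3]1`, is a cyclobutane. Its ring carbon C9 bears two groups beyond the ring: an ethyl ester, joined through the carbonyl carbon, and a methyl sulfinyl group, joined through S8. That sulfur holds a methyl group and the oxygen O4. Next to C9 in the ring stands C3, a methylene carbon, and H3 is one of its two hydrogens. O4 and H3 therefore belong to neighbouring parts of the same molecule, with S8, C9 and C3 as the chain between them.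

As drawn, from left to right, this step is a sulfoxide syn elimination.

Now the bonds, one at a time. The H3-C3 bond breaks, and the H3-O4 bond forms. The C9-S8 bond breaks as well, and one molecule becomes two. C3-C9 rises to a double bond, and S8-O4 drops to a single bond. The ring of `CCOC(=O)[C:9]1=[CH:3]CC1` is now a cyclobutene, with the ester on C9 and one hydrogen left on C3. The second product, `C[S:8][OH:4]`, is a sulfenic acid: S8 keeps its methyl group and O4, and O4 now bears the former H3.

Both barriers count from the reactant at its lowest located minimum, at B3LYP-D3(BJ)/def2-SVP, with geometries and harmonic frequencies of that level, as an ideal gas at 298.15 K and 1 atm; in this class one molecule passes through the saddle point. To the electronic barrier are added the changes in zero-point energy and thermal enthalpy and the entropy term, which is minus the temperature times the change in entropy. On this step a correction of -3.8 kcal/mol links the electronic barrier, 25.0 kcal/mol, to the barrier in free energy, 21.2 kcal/mol. The corrections of 127 counted steps of the class have a median of -4.1 kcal/mol; four fifths lie from -5.0 kcal/mol to -3.4 kcal/mol; the step told here lies inside that range. A margin of 0.9 kcal/mol around the electronic barrier less 4.1 kcal/mol took in at least four in five of these steps: keep it for a further step. What the median correction gives here, 20.9 kcal/mol, misses the computed 21.2 kcal/mol by 0.3 kcal/mol: inside the margin. With the geometries unchanged, a better level, ωB97M-V/def2-TZVP, gives this step an electronic barrier of 39.0 kcal/mol.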